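`c1(c([F:6])[c:7]2[c:8](-[c:10]3[n:1]([CH2:9]C)cn[cH:5]3)[cH:4][nH]c2cc1)C(N)=O`

An imidazole ring with an ethyl group and an indole ring system with a fluorine and a carboxamide group are joined by a single bond, C10-C8, in `c1(c([F:6])[c:7]2[c:8](-[c:10]3[n:1]([CH2:9]C)cn[cH:5]3)[cH:4][nH]c2cc1)C(N)=O`. What happens here is a rotation about the bond that joins two aromatic rings, through the plane. Next to the axis, C7 belongs to a fused ring, C4 bears a hydrogen, N1 bears a methylene carbon and C5 bears a hydrogen. The fluorine F6 sits on the carbon bonded to C7, in the six-membered ring of the indole, and the carboxamide group sits on the next carbon along that ring. The ethyl group extends from N1, and H9 is one of the hydrogens on its methylene carbon. The indole nitrogen carries its own hydrogen and is bonded to C4. The source of coordinates and energies is OrbMol v2, a neural network potential. Which atoms face each other when the two rings pass through the plane? How far do the ring planes turn at each of the three points? Which contacts appear on the two sides of the axis during the passage? What does the passage cost in energy, and how do the two minima compare? At the saddle point N1 faces C4 and C5 faces C7. In the first minimum the angle between the two ring planes is about 65°, at the transition state 1°, in the second minimum about 90°. At the saddle point the torsion angle N1-C10-C8-C7 comes to -178°. At the transition state, where N1 meets C4, H9···H4 is down to 1.94 Å. Where C5 passes C7, the nearest approach is H5···F6 at 2.06 Å. These two contacts lie on opposite sides of the axis. The potential aims to copy ωB97M-V in def2-TZVPD. At the saddle point C10-C8 reads 1.47 Å; it is 1.46 Å in the first minimum and 1.47 Å in the second minimum. The angle C10-C8-C4 is 126° at all three points. Energies are gas-phase electronic energy, counted from the first minimum. The turn from the first minimum to the second passes over a saddle point 6.8 kcal/mol above the start. The path was followed from one initial conformer. The end lies at 0.9 kcal/mol against the start, which counts as level. Only this passage was computed, not the one that brings N1 past C7.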